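The exam question asks where the transition state of the step `C[O:2][C@@:4]1(CC2CC2)[N:3]=[N:9]1>>C[O:2][C:4]CC1CC1.[N:3]#[N:9]` lies on its path and how high its barrier is.

At the reactant end of the path every bond of `C[O:2][C@@:4]1(CC2CC2)[N:3]=[N:9]1` is in place. Its ring holds C4, N3 and N9, and N3 and N9 are joined by a double bond. Each of these two nitrogen atoms has only the other nitrogen atom and C4 as neighbours. Outside the ring, C4 carries two groups: the methoxy group, bound through O2, and a methylene group bearing a cyclopropane ring. The methyl group on O2 and the cyclopropane ring are drawn alike on both sides of the arrow.

The right-hand side of the arrow holds two species. One is `C[O:2][C:4]CC1CC1`, in which C4 has O2 and the methylene carbon as its neighbours and carries no nitrogen atom. The other is `[N:3]#[N:9]`, in which N3 and N9 are joined by a triple bond. Reading the two sides against each other, C4-N3 and C4-N9 are the two bonds that break, so the ring is gone on the right. The step drawn here, read from left to right, is a loss of dinitrogen from a diazirine to a carbene.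

Two conventions are needed to follow the path. Barriers are counted from the minimum at the reactant end of the path; unless something else is named they are given in electronic energy, in the gas phase, at B3LYP-D3(BJ)/def2-SVP. The bond orders are of Wiberg's kind, in the IAO basis.

The atoms to watch along the path are C4, N3 and N9, and the bonds to watch are C4-N3 and C4-N9, which share C4. At 4% of the stretch of the path in which the bonds change the electronic energy at B3LYP-D3(BJ)/def2-SVP in the gas phase is 14.0 kcal/mol above the minimum at the reactant end of the path, with C4-N3 at 1.67 Å (bond order 0.81), C4-N9 at 1.51 Å (0.92).

Where does the transition state lie? The transition state comes at 30% of the stretch of the path in which the bonds change.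

How far have the two breaking bonds come at the transition state? The two breaking bonds have made 36% of their change in bond order at the transition state, on average: by that measure (under 40% early, over 60% late) it is early; where it lies on the way, in per cent of the stretch, is another measure.

How high is the barrier? The calculation finds a barrier in electronic energy above the minimum at the reactant end of the path at B3LYP-D3(BJ)/def2-SVP in the gas phase that comes to 27.8 kcal/mol. Next to that figure stands a barrier in electronic energy above the minimum at the reactant end of the path at ωB97M-V/def2-TZVP//B3LYP-D3(BJ)/def2-SVP in the gas phase that comes to 29.6 kcal/mol. The path runs in one stage.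

Look again at C4-N3 and C4-N9. At 99% of the stretch of the path in which the bonds change the electronic energy at B3LYP-D3(BJ)/def2-SVP in the gas phase is 6.7 kcal/mol above the minimum at the reactant end of the path, with C4-N3 at 2.77 Å (bond order 0.04), C4-N9 at 2.54 Å (0.06). At 99% of that stretch the path is not yet at its end: the energy there lies 4.3 kcal/mol above the minimum at the product end of the path. The calculation gives a reaction energy of 2.4 kcal/mol in electronic energy between the minima at the two ends of the path at B3LYP-D3(BJ)/def2-SVP in the gas phase. This step's reaction energy is better taken from ωB97M-V/def2-TZVP, which on the same geometries gives -2.9 kcal/mol. In electronic energy the step is therefore downhill, not uphill.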